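Notes to self, one step only: `CC[N:7]=[N+:9]=[N-:4].C[C:6]#[C:1]C1OCCO1>>CC[n:7]1[n:9][n:4][c:6](C)[c:1]1C1OCCO1`.

Seeing these structures, the forecaster thought that both new bonds would form in one transition state and that the two ends might differ in how far they had come.

As drawn, from left to right, this step is a 1,3-dipolar cycloaddition of an azide to an alkyne.

Partner A is `CC[N:7]=[N+:9]=[N-:4]`, which bears N4, N7 and N9, and partner B is `C[C:6]#[C:1]C1OCCO1`, which bears C1 and C6.

Reading the drawing before anything else: the chain of partner A runs N7, N9, N4, with the ethyl group on N7 and N4 as the terminal nitrogen. In partner B a triple bond joins C6 and C1. C6 carries a methyl group, and C1 carries the acetal carbon of a five-membered ring that holds two oxygens. Two bonds form, N7-C1 and N4-C6, and they close a new five-membered ring made of N7, N9, N4, C6 and C1. So the ethyl-bearing nitrogen ends up beside the acetal-bearing carbon, and the terminal nitrogen ends up on the methyl-bearing carbon.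

Now the forecaster's line of thought, kept apart from the numbers. The forecaster reasoned that C1 would be the more electrophilic alkyne carbon, given the two oxygens on the acetal group next to it, but was probably mistaken, since such a group tends to make the far carbon, C6, the more electrophilic one. It reasoned that N7 would be the nucleophilic end of an alkyl azide and would therefore pair with C1. From this the forecaster expected an asynchronous transition state, with N7-C1 a little shorter and more developed than N4-C6. It assumed that both forming bonds would still be well short of their final lengths at that point. For the look of the transition state, the forecaster pictured the alkyne and the azide as only partly bent. It concluded that the transition state would be central and neither early nor late. On the height of the barrier, the forecaster reasoned that neither partner would be activated: the alkyne would carry only alkyl-type substituents, and the dipole would be a plain alkyl azide. The forecaster inferred its barrier figure from that lack of activation.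

Now the calculation, starting with the geometry of the saddle point. The optimised structure has N7-C1 measuring 2.19 Å at the transition state. The forecast of 2.15 Å for N7-C1 was 0.04 Å too short, which counts as a hit.

The second forming bond comes out with N4-C6 measuring 2.18 Å. The forecast of 2.30 Å for N4-C6 was 0.12 Å too long, which counts as a hit.

Side by side, N7-C1 at the transition state, 2.19 Å, and N4-C6, 2.18 Å, are about the same. For scale, the same two bonds in the ring of the product give N7-C1 measuring 1.37 Å at the product end of the path and N4-C6 measuring 1.36 Å.

Lengths alone leave open how much bonding exists at the saddle point, so on to electron counts. The bond orders are of Wiberg's kind, in the IAO basis and the charges are IAO charges, at B3LYP-D3(BJ)/def2-SVP. The two new contacts carry an N7-C1 bond order of 0.27 at the transition state and an N4-C6 bond order of 0.29. The bonds that the partners bring along stand at an N7-N9 bond order of 1.47, an N9-N4 bond order of 2.11 and a C1-C6 bond order of 2.47.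

Next, progress toward the product. N7-C1 has covered 21% of the way to its product bond order at the transition state, and N4-C6 has covered 22% of the way to its product bond order. The two forming bonds have made 22% of their change in bond order on average. At the transition state, N4-C6 and N7-C1 are about equally far along.

Where on the path does that put the saddle point? The blind forecast that the transition state would be central does not hold: this is an early transition state.

Energies come last. Unless something else is named, an energy here is an electronic energy at ωB97M-V/def2-TZVP on geometries from B3LYP-D3(BJ)/def2-SVP in the gas phase and a barrier is counted from the complex of the two partners.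

A quick look at the frontier orbitals comes next. Partner A contributes the HOMO of partner A at -7.0 eV at B3LYP-D3(BJ)/def2-SVP and the LUMO of partner A at -0.7 eV at B3LYP-D3(BJ)/def2-SVP. Across from these stand the HOMO of partner B at -7.0 eV at B3LYP-D3(BJ)/def2-SVP and the LUMO of partner B at 0.9 eV at B3LYP-D3(BJ)/def2-SVP. The gap from the HOMO of partner B to the LUMO of partner A at B3LYP-D3(BJ)/def2-SVP, 6.2 eV, is smaller than the gap from the HOMO of partner A to the LUMO of partner B at B3LYP-D3(BJ)/def2-SVP, 7.8 eV.

Over the whole step the calculation finds a -70.8 kcal/mol reaction energy between the minima at the two ends of the path, in electronic energy at ωB97M-V/def2-TZVP//B3LYP-D3(BJ)/def2-SVP in the gas phase.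

For the saddle point itself, the step has a 22.9 kcal/mol barrier above the complex of the two partners, in electronic energy at ωB97M-V/def2-TZVP//B3LYP-D3(BJ)/def2-SVP in the gas phase. The blind forecast of 28.0 kcal/mol for the barrier in electronic energy above the complex of the two partners at ωB97M-V/def2-TZVP//B3LYP-D3(BJ)/def2-SVP in the gas phase was 5.1 kcal/mol too high.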